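`C[C:1](C)(C)[CH:4]1C[C:9](N)=[N:6][NH:8]1`

A quaternary carbon, C1, carries three methyl groups and sits on the ring carbon C4. C4 also bears one hydrogen and is bonded to the ring nitrogen N8 and to a ring methylene. Across that methylene lies C9, which bears an amino group and is doubly bonded to N6. N6 in turn is bonded to N8. The ring as drawn has five members. The reaction as drawn is `C[C:1](C)(C)[CH:4]1C[C:9](N)=[N:6][NH:8]1>>C[C:1](C)(C)[C@:9]1(N)C[CH-:4][NH+:8]=[N:6]1`. C1-C4 breaks, a new bond C1-C9 forms, C9-N6 drops to a single bond, and N6-N8 rises to a double bond. The drawn product has a negative charge on C4 and a positive charge on N8, and C9 now carries C1 and the amino group.

The forecaster reasoned that this separation of charge would put the product well above the reactant. It reasoned that the transition state should therefore be late and should look like the charged product, with C1 nearly transferred. The forecaster argued that C9 would be a poor acceptor for the incoming alkyl group. C1 was thought to become strongly cation-like on the way across. The forecaster expected C1-C4 to be largely broken before C1-C9 gained much strength. The forecaster pictured a single concerted stage through one bridged transition state. The forecaster concluded that the charge separation and a tertiary migrating group should make the barrier high.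

The level is B3LYP-D3(BJ)/def2-SVP in the gas phase and the energies are given in electronic energy, unless something else is named; a barrier is counted from the minimum at the reactant end of the path. The bond orders are of Wiberg's kind, in the IAO basis and the charges are IAO charges. For C1 and its two partners C4 and C9, 25% into the stretch of the path in which the bonds change, the electronic energy at B3LYP-D3(BJ)/def2-SVP in the gas phase stands at 55.6 kcal/mol above the minimum at the reactant end of the path; C1-C9 is 2.79 Å long (bond order 0.06), C1-C4 is 2.29 Å long (0.61). Where does the transition state lie? The transition state comes at 56% of the stretch of the path in which the bonds change. Its position by bond order: the blind forecast that the transition state would be late does not hold: the two forming and breaking bonds have made 52% of their change in bond order at the transition state, on average: by that measure (under 40% early, over 60% late) it is central; where it lies on the way, in per cent of the stretch, is another measure. Do C1-C4 and C1-C9 change together or one after the other? The blind forecast that C1-C4 would change before C1-C9 along the path holds: along the path C1-C4 changes before C1-C9. C1-C4 is half changed at 35% of the stretch of the path in which the bonds change, and C1-C9 is half changed at 68% of that stretch. At the transition state, C1-C4 is further along than C1-C9. As for the shape of the profile, the blind forecast that the path would run in one stage holds: the path has a single stage.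

The climb to the transition state comes to a barrier of 79.8 kcal/mol in electronic energy above the minimum at the reactant end of the path at ωB97M-V/def2-TZVP//B3LYP-D3(BJ)/def2-SVP in the gas phase. On the path itself the climb amounts to a barrier of 69.5 kcal/mol in electronic energy above the minimum at the reactant end of the path at B3LYP-D3(BJ)/def2-SVP in the gas phase. The blind forecast of 55.0 kcal/mol for the barrier in electronic energy above the minimum at the reactant end of the path at B3LYP-D3(BJ)/def2-SVP in the gas phase came out 14.5 kcal/mol too low. Next in view are C1-C9 and C1-C4: 75% into the stretch of the path in which the bonds change, the electronic energy at B3LYP-D3(BJ)/def2-SVP in the gas phase stands at 64.3 kcal/mol above the minimum at the reactant end of the path; C1-C9 is 2.14 Å long (bond order 0.57), C1-C4 is 2.89 Å long (0.10). At 75% of that stretch the path is not yet at its end: the energy there lies 36.3 kcal/mol above the minimum at the product end of the path. The step has a reaction energy of 28.0 kcal/mol in electronic energy between the minima at the two ends of the path at B3LYP-D3(BJ)/def2-SVP in the gas phase.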